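Let us begin with what the forecaster could see: the two structures, the bonds that change, the level and the medium. It could see no number of the calculation, no length, no energy, no charge. We put the same thing on the board: `C/[N+:8]([CH2-:6])=[CH:5]/c1ccc(F)cc1.C[C:2]#[CH:9]>>C[N:8]1[CH2:6][CH:9]=[C:2](C)[C@@H:5]1c1ccc(F)cc1`. The step drawn here, read from left to right, is a 1,3-dipolar cycloaddition of an azomethine ylide to an alkyne. Partner A is `[CH2-:6]/[N+:8](C)=[CH:5]\c1ccc(F)cc1`, which bears C5, C6 and N8, and partner B is `[CH:9]#[C:2]C`, which bears C2 and C9.

We read the drawing slowly. In partner A the nitrogen N8 carries a methyl group and a formal positive charge. It is double-bonded to C5, which bears the fluorophenyl ring, and single-bonded to the methylene end C6, which carries the formal negative charge. In partner B the triple bond runs between C2, which bears a methyl group, and the terminal carbon C9. Two bonds form, C5-C2 and C6-C9, and they close a five-membered ring with N8 in it. C5-N8 drops to a single bond, and the ring keeps a double bond between C2 and C9.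

The forecaster reasoned that partner A would be very reactive, mistakenly seeing nothing to stabilise it, when in fact the conjugated fluorophenyl ring on C5 gives some stabilisation. It reasoned that the step should be strongly exothermic because two new single bonds would replace pi bonds. The forecaster concluded that the transition state should come early and that the barrier above the complex should be low. Both forming bonds should still be long at that point. It reasoned that the methylene carbon C6 should be the more nucleophilic end and should reach C9 with the shorter contact. The forecaster expected C5-C2 to stay the longer contact because of a lower orbital coefficient at that end.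

Now we turn to the calculation and walk along the path. The path has a single stage. At the saddle point the reacting atoms form a ring of five atoms. We measure the new bonds there one at a time. At the carbon with the aryl ring the optimised structure has C5-C2 measuring 2.61 Å at the transition state. The forecast of 2.35 Å for C5-C2 turned out 0.26 Å too short. On the methylene side the same structure has C6-C9 measuring 2.32 Å. The forecast of 2.20 Å for C6-C9 turned out 0.12 Å too short, which counts as a hit. For scale, the closed ring has C5-C2 measuring 1.52 Å at the product end of the path and C6-C9 measuring 1.50 Å.

We turn to the bonding. Bond orders are Wiberg bond orders in the IAO basis and charges are IAO charges, at B3LYP-D3(BJ)/def2-SVP. At the saddle point the two new bonds carry a bond order of 0.18 for C5-C2 at the transition state and a bond order of 0.27 for C6-C9. The bonds of the starting skeleton stand at a bond order of 1.27 for C5-N8, a bond order of 2.60 for C2-C9 and a bond order of 1.33 for C6-N8. C5-C2 stands at 18% of its change in bond order, and C6-C9 stands at 26% of its change in bond order. The two forming bonds have made 22% of their change in bond order on average, and the calculation reports a synchronicity of 0.82 at the transition state. The blind forecast that the transition state would be early holds: this is an early transition state.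

What about electrons moving between the partners? Partner A has given up 0.10 e of charge at the transition state, and partner B has taken up 0.10 e of charge at the transition state. We also look at the frontier orbitals of the two partners. Partner A has the HOMO of partner A at -4.4 eV at B3LYP-D3(BJ)/def2-SVP and the LUMO of partner A at -1.0 eV at B3LYP-D3(BJ)/def2-SVP. Partner B has the HOMO of partner B at -7.3 eV at B3LYP-D3(BJ)/def2-SVP and the LUMO of partner B at 1.3 eV at B3LYP-D3(BJ)/def2-SVP. The gap from the HOMO of partner B to the LUMO of partner A at B3LYP-D3(BJ)/def2-SVP, 6.3 eV, is larger than the gap from the HOMO of partner A to the LUMO of partner B at B3LYP-D3(BJ)/def2-SVP, 5.7 eV.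

Only now do we write an energy on the board. Unless something else is named, an energy here is an enthalpy at ωB97M-V/def2-TZVP on geometries from B3LYP-D3(BJ)/def2-SVP in the gas phase and a barrier is counted from the complex of the two partners. For the whole step the calculation arrives at a reaction energy of -79.0 kcal/mol at ωB97M-V/def2-TZVP//B3LYP-D3(BJ)/def2-SVP in the gas phase, in enthalpy, between the minima at the two ends of the path. How does a continuum medium touch the climb? At B3LYP-D3(BJ)/def2-SVP, in electronic energy, the SMD (solvation model based on density) continuum model of toluene in place of the gas phase raises the barrier, counted from the separated molecules, by 1.6 kcal/mol. At B3LYP-D3(BJ)/def2-SVP, in electronic energy, the SMD (solvation model based on density) continuum model of acetonitrile in place of the gas phase raises the barrier, counted from the separated molecules, by 2.2 kcal/mol. Now the climb itself, back in the gas phase. Keeping the structures of the saddle point and of the minima on both sides as B3LYP-D3(BJ)/def2-SVP gave them, the barrier in enthalpy above the complex of the two partners in the gas phase is 6.5 kcal/mol at B3LYP-D3(BJ)/def2-SVP, 8.7 kcal/mol at M06-2X/def2-TZVP, 6.3 kcal/mol at PBE0-D3(BJ)/def2-TZVP, 9.5 kcal/mol at ωB97X-D/def2-TZVP and 8.0 kcal/mol at ωB97M-V/def2-TZVP. The blind forecast of 11.0 kcal/mol for the barrier in enthalpy above the complex of the two partners at ωB97M-V/def2-TZVP//B3LYP-D3(BJ)/def2-SVP in the gas phase turned out 3.0 kcal/mol too high.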